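On the page stands one step: `CC(C)(C)[N+:8](=[CH2:3])[O-:4].COC[C:5]#[CH:6]>>COC[C:5]1=[CH:6][O:4][N:8](C(C)(C)C)[CH2:3]1`.

The forecaster thought straight away about which end of each molecule would meet which. The step drawn here, read from left to right, is a 1,3-dipolar cycloaddition of a nitrone to an alkyne. Partner A is `[CH2:3]=[N+:8]([O-:4])C(C)(C)C`, which bears C3, O4 and N8, and partner B is `[CH:6]#[C:5]COC`, which bears C5 and C6.

In partner A, C3 is the methylene end, O4 is the oxygen end, and N8 between them carries the tert-butyl group. In partner B, C5 is the inner carbon of the triple bond and carries the methoxymethyl group, while C6 is the terminal carbon with its hydrogen. Two bonds form, C3-C5 and O4-C6. C3-N8 drops to a single bond, and C5-C6 ends as a double bond. The product, `COC[C:5]1=[CH:6][O:4][N:8](C(C)(C)C)[CH2:3]1`, is a five-membered ring. The tert-butyl group stays on N8 and the methoxymethyl group stays on C5.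

The forecaster mistook C3 for the better nucleophilic partner for the alkyne, though the nucleophilic end of a nitrone is the oxygen, O4. It reasoned that C3-C5 should therefore be the more advanced of the two new bonds. It thought too that the methoxymethyl group on C5 should hold that difference back. The forecaster guessed a length for each forming bond, with O4-C6 the longer of the two. The forecaster pictured a central transition state roughly midway in bond formation. For the barrier, the forecaster reasoned in two parts. It expected an electronic climb for an alkyne with little activation. It reasoned that bringing two molecules together should add an entropic cost on top. The forecaster concluded that the free-energy barrier should be the sum of the two.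

Now to the calculation. A synthetic chemist looks at the ring being made before anything else, and the two new contacts come up now. The optimised transition state has a C3-C5 distance of 2.15 Å at the transition state. The forecast of 2.20 Å for C3-C5 was 0.05 Å too long, which counts as a hit. On the oxygen side, the same structure shows an O4-C6 distance of 2.10 Å. The forecast of 2.32 Å for O4-C6 was 0.22 Å too long. For scale, the path ends with a C3-C5 distance of 1.51 Å at the product end of the path and an O4-C6 distance of 1.35 Å.

Distances give the geometry, and the electrons in the bonds are the next thing to ask about. By bond order is meant the Wiberg bond order in the IAO basis, by charge the IAO charge, at B3LYP-D3(BJ)/def2-SVP. The calculation finds a C3-C5 bond order of 0.36 at the transition state and an O4-C6 bond order of 0.34. C3-C5 has made 35% of its change in bond order, and O4-C6 has made 31% of its change in bond order. The two forming bonds have made 33% of their change in bond order on average. The blind forecast that the transition state would be central does not hold: this is an early transition state.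

As for the course of the step, along the path the bonds change in one stage. On the balance between the two new bonds, C3-C5 and O4-C6 are about equally far along at the transition state, and the structure has a synchronicity of 0.93 at the transition state. The bonds already present in the two partners come next. That structure carries a C3-N8 bond order of 1.40 at the transition state, a C5-C6 bond order of 2.46 and an N8-O4 bond order of 1.22.

Charges are best read atom by atom, from the start of the path to the transition state. Partner A enters with a charge of -0.27 e on C3 at the reactant end of the path, next to a charge of -0.18 e on C3 at the transition state. Its oxygen end shows a charge of -0.52 e on O4 at the reactant end of the path and a charge of -0.43 e on O4 at the transition state. On partner B, the inner alkyne carbon has a charge of -0.07 e on C5 at the reactant end of the path and a charge of -0.12 e on C5 at the transition state. The terminal carbon has a charge of -0.19 e on C6 at the reactant end of the path and a charge of -0.15 e on C6 at the transition state.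

Energies come last. Unless the sentence names something else, read every energy as free energy (low modes after Grimme, 1 atm) at ωB97X-D/def2-TZVP on geometries from B3LYP-D3(BJ)/def2-SVP in the gas phase and every barrier as measured from the separated molecules. The orbitals of the two molecules are a good place to begin. Partner A has the HOMO of partner A at -6.0 eV at B3LYP-D3(BJ)/def2-SVP and the LUMO of partner A at -0.6 eV at B3LYP-D3(BJ)/def2-SVP. Partner B has the HOMO of partner B at -7.4 eV at B3LYP-D3(BJ)/def2-SVP and the LUMO of partner B at 0.6 eV at B3LYP-D3(BJ)/def2-SVP. Pairing them across gives a gap of 6.6 eV from the HOMO of partner A to the LUMO of partner B at B3LYP-D3(BJ)/def2-SVP and a gap of 6.8 eV from the HOMO of partner B to the LUMO of partner A at B3LYP-D3(BJ)/def2-SVP.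

Going from the two molecules to the finished ring, the calculation gives a -32.3 kcal/mol reaction energy at ωB97X-D/def2-TZVP//B3LYP-D3(BJ)/def2-SVP in the gas phase, in free energy (low modes after Grimme, 1 atm), between the separate, relaxed molecules of the two sides. Then there is the cost of bending both molecules into the transition state, partner by partner. The 11.6 kcal/mol of electronic energy to distort partner A, the 10.8 kcal/mol of electronic energy to distort partner B and the electronic interaction energy of -15.8 kcal/mol between them add up to the barrier of 6.6 kcal/mol in electronic energy above the separated molecules at B3LYP-D3(BJ)/def2-SVP in the gas phase. The electronic distortion energy of partner A at B3LYP-D3(BJ)/def2-SVP in the gas phase, 11.6 kcal/mol, and that of partner B, 10.8 kcal/mol, are about the same.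

For the step as a whole, the calculation arrives at a barrier of 28.6 kcal/mol at ωB97X-D/def2-TZVP//B3LYP-D3(BJ)/def2-SVP in the gas phase, in free energy (low modes after Grimme, 1 atm), above the separated molecules. The blind forecast of 27.0 kcal/mol for the barrier in free energy (low modes after Grimme, 1 atm) above the separated molecules at ωB97X-D/def2-TZVP//B3LYP-D3(BJ)/def2-SVP in the gas phase was 1.6 kcal/mol too low, which counts as a hit.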